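`CC(=O)c1ccc([C:3]#[C:4][CH2:1][O:8][C:2](C)=[CH2:6])cc1`

Notes to self on this step. C3 is an alkyne carbon, and it carries a benzene ring with an acetyl group para to the alkyne. C4, the other alkyne carbon, is joined to the methylene C1, and C1 is joined to the ether oxygen O8. On the far side of O8 sits C2, which bears a methyl group and a double bond to the methylene C6. The reaction as drawn: `CC(=O)c1ccc([C:3]#[C:4][CH2:1][O:8][C:2](C)=[CH2:6])cc1>>CC(=O)c1ccc([C:3]([CH2:6][C:2](C)=[O:8])=[C:4]=[CH2:1])cc1`.

As drawn, from left to right, this step is a propargyl Claisen-type [3,3]-sigmatropic rearrangement to an allene.

Reading the two sides against each other, C6-C3 forms and O8-C1 breaks. C2-O8 rises to a double bond, C6-C2 drops to a single bond, C1-C4 rises to a double bond, and C4-C3 drops from a triple to a double bond. At the transition state the reacting atoms form a ring of six atoms.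

From these structures one would expect a thermal pericyclic step. The forecaster thought the methyl on C2 would help C6 act as the nucleophilic end of the new bond. It reasoned that the acetyl-bearing ring should make C3 a slightly better acceptor, but it mistook the polarity: such a ring makes the far alkyne carbon, C4, the electrophilic one. On the forecaster's reasoning, both groups should lower the barrier a little. The forecaster thought the alkyne would be a poorer partner than an alkene. The forecaster concluded that the barrier should come from weighing these effects. It reasoned that O8-C1 would be the softer bond and that its stretching would run ahead of C6-C3. It expected a central transition state, since the step should be strongly exothermic toward the ketone. The whole path should run as one concerted stage with no hidden intermediate.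

The setting, unless another is named: electronic energy, B3LYP-D3(BJ)/def2-SVP, the gas phase, with a barrier measured from the minimum at the reactant end of the path. By bond order is meant the Wiberg bond order in the IAO basis.

The bonds to watch are C6-C3 and O8-C1, and the point at 1% of the stretch of the path in which the bonds change has an electronic energy at B3LYP-D3(BJ)/def2-SVP in the gas phase of 13.4 kcal/mol above the minimum at the reactant end of the path, with 2.64 Å for C6-C3 (bond order 0.04), 1.46 Å for O8-C1 (0.89).

Where does the transition state lie? The transition state is reached at 40% of the stretch of the path in which the bonds change. The blind forecast that the transition state would be central holds: judged by how far the bond changes have come at the transition state, 40% on average (under 40% early, over 60% late), the transition state is central; the per cent of the stretch says where it lies on the way, which is another measure.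

How high is the climb? The calculation puts it at a barrier of 29.9 kcal/mol at ωB97M-V/def2-TZVP//B3LYP-D3(BJ)/def2-SVP in the gas phase, in electronic energy, above the minimum at the reactant end of the path. On the path itself the climb comes out as a barrier of 25.6 kcal/mol at B3LYP-D3(BJ)/def2-SVP in the gas phase, in electronic energy, above the minimum at the reactant end of the path. The blind forecast of 28.0 kcal/mol for the barrier in electronic energy above the minimum at the reactant end of the path at B3LYP-D3(BJ)/def2-SVP in the gas phase lies 2.4 kcal/mol over the calculated value.

Do O8-C1 and C6-C3 change together or one after the other? O8-C1 has made half of its change by 43% of the stretch of the path in which the bonds change. C6-C3 has made half of its change by 51% of that stretch. The blind forecast that O8-C1 would change before C6-C3 along the path has the numbers leaning for it: they put O8-C1 ahead, though not by enough on every measure for a firm call.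

Now the number of stages: the forecast that the path would run in one stage holds: the path has a single stage.

Back to C6-C3 and O8-C1: the point at 98% of the stretch of the path in which the bonds change has an electronic energy at B3LYP-D3(BJ)/def2-SVP in the gas phase of 5.8 kcal/mol below the minimum at the reactant end of the path, with 1.58 Å for C6-C3 (bond order 0.92), 2.40 Å for O8-C1 (0.04).

The path goes on beyond the point at 98% of that stretch: the energy there is still 19.2 kcal/mol above the minimum at the product end of the path. The step has a reaction energy of -25.0 kcal/mol at B3LYP-D3(BJ)/def2-SVP in the gas phase, in electronic energy, between the minima at the two ends of the path.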